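Notes to self on `C[C@H:9]([C:4]#[CH:3])[CH2:8][C:6]#[N:1]>>C[CH:9]=[C:4]=[CH:3][N:1]=[C:6]=[CH2:8]`. Start with what sits where in `C[C@H:9]([C:4]#[CH:3])[CH2:8][C:6]#[N:1]`. C9 is the stereocentre: it carries a methyl group, a hydrogen, the terminal alkyne through C4, and the methylene C8. C8 leads on to the nitrile carbon C6, which ends in N1. The alkyne end C3 bears only a hydrogen. So the chain runs from C3 through C4, C9, C8 and C6 to N1, with a triple bond at each end and one saturated link, C9-C8, in the middle.

Now the product, `C[CH:9]=[C:4]=[CH:3][N:1]=[C:6]=[CH2:8]`. N1-C3 forms and joins the two chain ends. C9-C8 breaks in the same step. The other four bonds shift along: C4-C3 drops to a double bond, C9-C4 rises to a double bond, C8-C6 rises to a double bond, and C6-N1 drops to a double bond. What comes out is an open chain with an allene unit on the C9, C4, C3 side and a cumulated unit on the N1, C6, C8 side, linked through the nitrogen. C9 is no stereocentre any more as drawn. At the saddle point the reacting atoms form a ring of six atoms.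

The saddle point and the minima on both sides were optimised at B3LYP-D3(BJ)/def2-SVP in the gas phase; every other level is a single point on those geometries.

Questions to keep open while reading on. How high is the barrier at the geometry's own level? What do the other levels give for the same structures? By how much does each differ from the starting value, and in which direction? What does the dispersion term do by itself?

Convention before any energy: energies are given in electronic energy at B3LYP-D3(BJ)/def2-SVP in the gas phase, unless something else is named, and a barrier is counted from the minimum at the reactant end of the path.

Barriers, going through the levels by name: with the saddle point and the minima on both sides kept as optimised at B3LYP-D3(BJ)/def2-SVP, the barrier in electronic energy above the minimum at the reactant end of the path in the gas phase comes to 47.1 kcal/mol at B3LYP-D3(BJ)/def2-SVP, 48.5 kcal/mol at B3LYP/def2-SVP, 54.5 kcal/mol at M06-2X/def2-TZVP and 55.0 kcal/mol at ωB97M-V/def2-TZVP.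

Reaction energies get their own paragraph. For the geometry's own level the calculation finds a reaction energy of 18.7 kcal/mol in electronic energy between the minima at the two ends of the path at B3LYP-D3(BJ)/def2-SVP in the gas phase. With the dispersion term left off there is a reaction energy of 16.9 kcal/mol in electronic energy between the minima at the two ends of the path at B3LYP/def2-SVP//B3LYP-D3(BJ)/def2-SVP in the gas phase. Next in line stands a reaction energy of 26.2 kcal/mol in electronic energy between the minima at the two ends of the path at M06-2X/def2-TZVP//B3LYP-D3(BJ)/def2-SVP in the gas phase. The remaining single point has a reaction energy of 26.9 kcal/mol in electronic energy between the minima at the two ends of the path at ωB97M-V/def2-TZVP//B3LYP-D3(BJ)/def2-SVP in the gas phase.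

Now the shifts, same order of levels. For the dispersion term, at B3LYP-D3(BJ)/def2-SVP, in electronic energy, the D3(BJ) dispersion term lowers the barrier, counted from the minimum at the reactant end of the path, by 1.4 kcal/mol. Then, in electronic energy in the gas phase, the change from B3LYP-D3(BJ)/def2-SVP to M06-2X/def2-TZVP//B3LYP-D3(BJ)/def2-SVP raises the barrier, counted from the minimum at the reactant end of the path, by 7.3 kcal/mol. And to finish, in electronic energy in the gas phase, the change from B3LYP-D3(BJ)/def2-SVP to ωB97M-V/def2-TZVP//B3LYP-D3(BJ)/def2-SVP raises the barrier, counted from the minimum at the reactant end of the path, by 7.9 kcal/mol.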